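What sits where, before any energy is asked for? The reaction as drawn is `CS(=O)(=O)[C:3]([CH:6]=[CH2:1])=[CH2:5].c1coc([CH:8]=[O:9])n1>>CS(=O)(=O)[C:3]1=[CH:6][CH2:1][O:9][C@H:8](c2ncco2)[CH2:5]1`. The methylsulfonyl group sits on C3, which is bonded to the methylene end C5 and to C6; C6 in turn carries the other methylene end, C1. On the other partner, the aldehyde carbon C8 bears the oxazole ring and is double-bonded to O9. Two bonds form, C5-C8 and C1-O9, and the product holds a ring of six atoms. C3-C6 rises to a double bond, while C5-C3, C6-C1 and C8-O9 each drop to a single bond. The step drawn here, read from left to right, is a hetero-Diels-Alder reaction of a diene with a heterodienophile.

How high is the barrier to this step, and high above what? How far does that number depend on the level of theory, and does a surrounding medium move it? Terms have to come before numbers. Unless the sentence names something else, read every energy as electronic energy at ωB97M-V/def2-TZVP on geometries from B3LYP-D3(BJ)/def2-SVP in the gas phase and every barrier as measured from the separated molecules. On those terms the calculation finds a barrier of 21.3 kcal/mol above the separated molecules, in electronic energy at ωB97M-V/def2-TZVP//B3LYP-D3(BJ)/def2-SVP in the gas phase.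

What if the count starts from the minimum at the reactant end of the path? From there the climb comes out as a barrier of 28.0 kcal/mol above the complex of the two partners, in electronic energy at ωB97M-V/def2-TZVP//B3LYP-D3(BJ)/def2-SVP in the gas phase. How far apart do the two zeros lie where the geometries were optimised? Counted from the complex of the two partners the barrier in electronic energy at B3LYP-D3(BJ)/def2-SVP in the gas phase is 10.8 kcal/mol higher than counted from the separated molecules. One caution: in a basis of this size each partner borrows the other's basis functions once the two are close, which lowers the complex and the transition state by a few kcal/mol against the separated molecules (basis-set superposition).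

Now keep the structures and change the method of scoring them. With the saddle point and the minima on both sides kept as optimised at B3LYP-D3(BJ)/def2-SVP, the barrier in electronic energy above the separated molecules in the gas phase comes to 14.3 kcal/mol at B3LYP-D3(BJ)/def2-SVP, 15.3 kcal/mol at B3LYP-D3(BJ)/6-31G(d), 21.0 kcal/mol at M06-2X/def2-TZVP, 17.2 kcal/mol at PBE0-D3(BJ)/def2-TZVP and 21.3 kcal/mol at ωB97M-V/def2-TZVP. Each of these can be held against the level of the geometries. With the functional kept and the basis changed, from B3LYP-D3(BJ)/def2-SVP to B3LYP-D3(BJ)/6-31G(d)//B3LYP-D3(BJ)/def2-SVP the barrier, counted from the separated molecules, moves by 1.0 kcal/mol: the two values count as about the same; both barriers are in electronic energy in the gas phase. With a new functional and a new basis, from B3LYP-D3(BJ)/def2-SVP to M06-2X/def2-TZVP//B3LYP-D3(BJ)/def2-SVP the barrier, counted from the separated molecules, rises by 6.7 kcal/mol; both barriers are in electronic energy in the gas phase. On that same basis with another functional, from B3LYP-D3(BJ)/def2-SVP to PBE0-D3(BJ)/def2-TZVP//B3LYP-D3(BJ)/def2-SVP the barrier, counted from the separated molecules, rises by 2.9 kcal/mol; both barriers are in electronic energy in the gas phase.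

One question remains about the barrier: what does a continuum around the molecules do to it? The barrier, counted from the separated molecules, moves by 0.8 kcal/mol on the way from the gas phase into a conductor-like polarizable continuum model of acetonitrile, at B3LYP-D3(BJ)/def2-SVP, in electronic energy: the two values count as about the same, and the barrier, counted from the separated molecules, moves by 0.1 kcal/mol on the way from the gas phase into the SMD (solvation model based on density) continuum model of acetonitrile, at B3LYP-D3(BJ)/def2-SVP, in electronic energy: the two values count as about the same. The barrier, counted from the separated molecules, moves by 0.5 kcal/mol on the way from the gas phase into a conductor-like polarizable continuum model of toluene, at B3LYP-D3(BJ)/def2-SVP, in electronic energy: the two values count as about the same, and the barrier, counted from the separated molecules, moves by 0.5 kcal/mol on the way from the gas phase into the SMD (solvation model based on density) continuum model of toluene, at B3LYP-D3(BJ)/def2-SVP, in electronic energy: the two values count as about the same.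

Where does the step lead? The step has a -17.4 kcal/mol reaction energy between the minima at the two ends of the path, in electronic energy at B3LYP-D3(BJ)/def2-SVP in the gas phase. The ring closure shows a -23.7 kcal/mol reaction energy between the minima at the two ends of the path, in electronic energy at ωB97M-V/def2-TZVP//B3LYP-D3(BJ)/def2-SVP in the gas phase.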